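How high is the barrier to carrying the aryl ring through the plane of the fused ring system in this molecule? An exam answer starts from the drawing, `CN(C)c1c[cH:2][c:4](-[c:1]2[n:6](-[c:3]3cc(F)cc(F)[cH:7]3)c3c(=O)n(C)c(=O)n(C)c3[n:10]2)[c:9]([O:5]C)c1`, and the moving part is the bond C4-C1. The step is a biaryl-type turn through the plane. At one end of that bond sits C4 of a benzene ring, with a dimethylamino group para to it. At the other end sits C1 of a five-membered ring, fused to a six-membered ring with carbonyl groups and methylated nitrogens. The ring at C3 carries fluorine atoms at both meta positions. Behind both geometries and energies stands OrbMol v2, a neural network potential. Next to the axis, N6 bears an aryl ring, N10 is bare, C9 bears a methoxy group and C2 bears a hydrogen. In the flat form C9 lines up with N10, and C2 with N6.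

The forecaster began with the electrons, taking the benzene ring as rich because the dimethylamino group pushed density across C4-C1 into the electron-poor fused system. That conjugation was judged to favour flatness, to stiffen the bond a little and to cheapen the way to the plane. Two contacts were seen to oppose it, the first being the methoxy oxygen pointing at N10, a repulsion between lone pairs that stayed modest because the five-membered ring splayed its substituents outward. The methoxy methyl was taken to stay in its ring plane, pointing away from C4. The second contact was H2 pressing into the ipso carbon and pi face of the difluorophenyl ring, a real but soft clash, eased by that electron-poor ring and by its ability to lean aside. The forecaster therefore settled on a twisted minimum, with the benzene ring roughly edge-on to the difluorophenyl group, and on a cheap flat transition state, with the conjugation gains partly paying for the contacts.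

The calculation answers as follows. Counting starts at the starting minimum, in gas-phase electronic energy. The path from the first minimum gives a 6.4 kcal/mol barrier. The path was followed from one initial conformer. End minus start comes to 0.1 kcal/mol, and the two count as level. The potential stands in for ωB97M-V/def2-TZVPD.

The geometry comes next, read along the path. At the saddle point the twist about C4-C1 comes to 0°; it is about 65° in the first minimum and about 65° in the second minimum. At the transition state the torsion angle C9-C4-C1-N6 comes to 179°. Two contacts on opposite sides of the bond deserve a look. At the transition state, where C9 meets N10, O5···N10 is down to 2.62 Å. Where C2 passes N6, H2···C3 closes to 2.25 Å at the saddle point. The framework at the bond can be read as well. In the first minimum the angle C9-C4-C1 is 121°, at the transition state 122°, in the second minimum 121°. C4-C1 keeps the value 1.47 Å from start to end. A turn about N6-C3 comes with the motion. The passage with C9 facing N6 was not computed.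

The forecast can now be set against these figures. On the barrier the forecaster said 3.5 kcal/mol, which is 2.9 kcal/mol too low. The guess for the twist at the start, 42°, lay about 23° too narrow.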